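The forecaster saw the two reactants `C[C:8](=O)[OH:7]` and `C/[CH:2]=[CH:1]\N`, the product `C[C:8](=O)[C@@H:1](N)[C@@H:2](C)[OH:7]`, and the list of bonds that change; it saw no energy, no distance and no bond order from the calculation. The drawn structures give the bookkeeping. The carbonyl carbon C8 carries a methyl group, a doubly bonded oxygen and the hydroxyl oxygen O7. In the second reactant C1 bears the amino group and C2 bears a methyl group, and the two carbons are drawn with a double bond. In the product C8-C1 is a new bond and O7-C2 is a new bond, while C8-O7 is lost. C1-C2 drops to a single bond. The four reacting atoms C8, O7, C2 and C1 make up a ring of four atoms at the transition state, and the product side is one molecule.

The forecaster reasoned that the polar match of the two reactants was poor. It thought that the carbon remote from nitrogen should be the nucleophilic one, yet it reasoned that the step sends the oxygen to that carbon and the carbonyl carbon to the other. The forecaster argued that the amino group would push electron density toward C2 and would work against the bond to C8. The forecaster held that the carbonyl group would give only limited help to a charge developing on C8. A compact four-membered ring with no proton relay and no catalyst was expected to cost a great deal of energy. For the geometry, the forecaster pictured the new carbon-carbon bond as only partly made and expected the carbon-oxygen bond of the acid to be stretched but still present. The forecaster judged that bond making and bond breaking would be about equally advanced, so it expected a central transition state.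

The geometry of the saddle point comes next. The calculation gives lengths of 1.82 Å for C8-C1 and 2.01 Å for O7-C2 and 1.63 Å for C8-O7 at the transition state. A word on definitions belongs here: the bond orders are of Wiberg's kind, in the IAO basis and the charges are IAO charges, at B3LYP-D3(BJ)/def2-SVP on the data set's geometries. On that scale the ring shows a bond order of 0.57 for C8-C1 at the transition state, a bond order of 0.63 for C8-O7 and a bond order of 0.32 for O7-C2. The former double bond has a bond order of 1.23 for C1-C2. On how far each has come: C8-C1 has made 60% of its change in bond order, and C8-O7 has made 42% of its change in bond order. For the oxygen end of the ring, O7-C2 has made 34% of its change in bond order. Over the whole set, the three forming and breaking bonds have made 45% of their change in bond order on average. The charges at the two atoms of the breaking bond are a charge of 0.45 e on C8 and a charge of -0.57 e on O7.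

The question of height remains, and it needs a convention: energies are given in electronic energy at B3LYP-D3/TZVP in the gas phase, unless something else is named, and a barrier is counted from the separate reactants, each as the data set optimised it on its own. The energies are the RGD1 data set's own, at B3LYP-D3/TZVP; the set assigned the saddle point to this reaction with a trained classifier and reports no path followed from it at a DFT level; bond orders and charges are ours, at B3LYP-D3(BJ)/def2-SVP on the data set's geometries. The calculation gives a barrier of 52.5 kcal/mol in electronic energy at B3LYP-D3/TZVP in the gas phase (above the separate reactants, each as the data set optimised it on its own). Between the two sides it gives a reaction energy of -7.4 kcal/mol in electronic energy at B3LYP-D3/TZVP in the gas phase (between the molecules of the two sides, each as the data set optimised it on its own). For the back reaction it gives a reverse barrier of 59.8 kcal/mol in electronic energy at B3LYP-D3/TZVP in the gas phase (above the product as the data set optimised it on its own).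

The verdicts can now be set beside these numbers, item by item. On the height: the blind forecast of 48.0 kcal/mol for the barrier in electronic energy at B3LYP-D3/TZVP in the gas phase (above the separate reactants, each as the data set optimised it on its own) came out 4.5 kcal/mol too low. On the new carbon-carbon bond: the blind forecast of 2.15 Å for C8-C1 at the transition state came out 0.33 Å too long. On the breaking bond of the acid: the forecast of 1.95 Å for C8-O7 came out 0.32 Å too long. On the position of the saddle point: the blind forecast that the transition state would be central holds: the saddle point is central.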